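At the reactant end of the path, before any bond has started to change, the molecule is a cyclopentadiene ring that carries three substituents. The reaction as drawn, with labels on the reacting atoms, is `CO[C:8](=O)[C@@:5]1(C)[CH:2]=[CH:6][C:9](C(C)C)=[CH:4]1>>CO[C:8](=O)[C@@H:2]1[C:5](C)=[CH:4][C:9](C(C)C)=[CH:6]1`. The step drawn here, read from left to right, is a [1,5]-sigmatropic shift of an acyl group around a cyclopentadiene ring. In the reactant, `CO[C:8](=O)[C@@:5]1(C)[CH:2]=[CH:6][C:9](C(C)C)=[CH:4]1`, the ring has five carbon atoms, met in the order C5, C2, C6, C9, C4 and back to C5. C5 is the one saturated ring atom, and it holds two substituents: a methyl group and the methyl ester group, attached through its carbonyl carbon C8. C8 also carries a doubly bonded oxygen and a methoxy group. C2 and C6 each bear one hydrogen and share a double bond, C2-C6. C9 bears an isopropyl group, C4 bears one hydrogen, and these two atoms share the other double bond of the ring, C9-C4. C6-C9 is drawn as the single bond between those two double bonds, and C5-C4 as a single bond from the saturated carbon into the ring. The product, `CO[C:8](=O)[C@@H:2]1[C:5](C)=[CH:4][C:9](C(C)C)=[CH:6]1`, is again a cyclopentadiene ring of five carbon atoms, with the same three substituents on it. One bond breaks and one forms: C8-C5 breaks, and the new bond C8-C2 forms. The ester group passes from C5 to its ring neighbour C2, and its own atoms stay connected as drawn. C2 keeps its hydrogen and becomes the saturated ring atom of the product, bearing that hydrogen and the ester group. C5 keeps its methyl group and becomes a double-bonded ring atom: C5-C4 rises to a double bond, and C2-C6 drops to a single bond. In the other part of the ring, C6-C9 rises to a double bond and C9-C4 drops to a single bond. C9 keeps its isopropyl group and is bonded to neither C2 nor C5. The ring neighbours of those two reacting atoms are C4 and C6, each with one hydrogen. C5 in the reactant and C2 in the product are both stereocentres as drawn, each with four different groups. A bond's progress is the share made of its change in Wiberg bond order from end to end of the path; the energies, electronic, in the gas phase, at B3LYP-D3(BJ)/def2-SVP, count from the minimum at the reactant end of the path. The barrier comes to 27.9 kcal/mol, the reaction energy to -3.9 kcal/mol. At the saddle point C8-C2 measures 1.88 Å (bond order 0.44) and C8-C5 measures 1.89 Å (bond order 0.43). At the saddle point the two forming and breaking bonds have come 50% of their way on the mean; its class, 184 steps computed alike, has a median of 49%, with eight of ten from 48% to 52%: this step lies inside that span. Halved at the median of their reaction energies, -2.7 kcal/mol, these steps show a median of 49% at the saddle points of the half with the lower reaction energies and of 50% in the other half: within a point of each other: in this class the two halves do not part; this step is of the half with the lower reaction energies. Its class beside two others computed alike, in the order of their median reaction energies; each gives that median and the median of how far the bonds have come at the saddle points: a 1,3-dipolar cycloaddition of an azomethine imine to an alkene, 126 steps: -37.4 kcal/mol, 31%; a transfer of two hydrogens from an amine borane to an imine, 82 steps: -20.6 kcal/mol, 38%; this step's class, 184 steps: -2.7 kcal/mol, 49%. On a next step of this step's class allow for 3 points to either side of the class's median: eight of ten or more of its steps lie within that.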